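Start with what sits on the reacting carbons. In the diene `C=CC(=C)Br`, labelled `Br[C:8]([CH:6]=[CH2:5])=[CH2:3]`, the bromine hangs on C8, an inner carbon of the four-carbon chain. C8 is joined to the methylene end C3 and to C6, and C6 carries only a hydrogen and leads on to the other methylene end, C5. The partner is plain ethene, `[CH2:2]=[CH2:9]`, with nothing but hydrogens on C2 and C9. So both carbons of the diene that make a new bond are unsubstituted methylene ends, and the bromine stands one atom away from C3.

The product `Br[C:8]1=[CH:6][CH2:5][CH2:2][CH2:9][CH2:3]1` tells which bonds must change. C5-C2 forms and C3-C9 forms, and these close a carbon ring. C5-C6 drops to a single bond, C8-C3 drops to a single bond, and C2-C9 drops to a single bond. C6-C8 rises to a double bond, which leaves the bromine on an alkene carbon of the product. At the saddle point the reacting atoms form a ring of six atoms.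

For somebody who reads such a number in a paper, the open questions are practical ones. How high is the barrier, and how far does the answer depend on the level at which the energy is taken? The structures were optimised once only, and the other levels were then applied to those structures as found. A word on conventions comes before any energy: barriers are counted from the separated molecules; unless something else is named they are given in electronic energy, in the gas phase, at B3LYP-D3(BJ)/def2-SVP.

Now the barriers, going from one level name to the next: with the saddle point and the minima on both sides kept as optimised at B3LYP-D3(BJ)/def2-SVP, the barrier in electronic energy above the separated molecules in the gas phase comes to 15.0 kcal/mol at B3LYP-D3(BJ)/def2-SVP, 20.6 kcal/mol at B3LYP/6-31G(d), 21.7 kcal/mol at B3LYP/def2-SVP, 13.8 kcal/mol at B3LYP-D3(BJ)/6-31G(d) and 14.9 kcal/mol at PBE0-D3(BJ)/def2-TZVP.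

Next come the shifts against the level of the geometries, in the same order of levels. To begin, set against B3LYP-D3(BJ)/def2-SVP, B3LYP/6-31G(d)//B3LYP-D3(BJ)/def2-SVP raises the barrier, counted from the separated molecules, by 5.6 kcal/mol, both in electronic energy in the gas phase. With the other basis set name, set against B3LYP-D3(BJ)/def2-SVP, B3LYP/def2-SVP//B3LYP-D3(BJ)/def2-SVP raises the barrier, counted from the separated molecules, by 6.8 kcal/mol, both in electronic energy in the gas phase. Then, set against B3LYP-D3(BJ)/def2-SVP, B3LYP-D3(BJ)/6-31G(d)//B3LYP-D3(BJ)/def2-SVP lowers the barrier, counted from the separated molecules, by 1.1 kcal/mol, both in electronic energy in the gas phase. Finally, set against B3LYP-D3(BJ)/def2-SVP, PBE0-D3(BJ)/def2-TZVP//B3LYP-D3(BJ)/def2-SVP moves the barrier, counted from the separated molecules, by 0.0 kcal/mol, which counts as about the same, both in electronic energy in the gas phase.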